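The task is to follow the step `N#C[C:8]1(C#N)[CH2:3][N:9]1c1ccc(-c2c(F)c(F)c(F)c(F)c2F)cc1>>N#C[C-:8](C#N)[N+:9](c1ccc(-c2c(F)c(F)c(F)c(F)c2F)cc1)=[CH2:3]` from the reactant end to the product end, and to state where its transition state lies and how high its barrier is.

The left side holds a three-membered ring made of C8, C3 and N9. C8 carries two cyano groups and has no hydrogen. C3 is a methylene carbon with its two hydrogens. N9 carries a benzene ring, and that ring holds a pentafluorophenyl group para to N9, so a chain of two six-membered rings hangs from the nitrogen. All five fluorine atoms stand on the outer ring.

The right side has the same atoms in the same number, and the three-membered ring is gone. C8-C3 breaks. N9-C3 rises to a double bond, and N9 bears a formal positive charge. C8 bears a formal negative charge and keeps both cyano groups. The third ring bond, the one between the nitrogen and the dicyano carbon, is drawn single on both sides. The two formal charges cancel, so the molecule as drawn is neutral on each side. The hydrogens stay where they are, and the two six-membered rings with their fluorine atoms are drawn alike on both sides.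

The step drawn here, read from left to right, is a ring opening of an aziridine to an azomethine ylide.

The answer calls for energies and bond orders from the calculation. For the energies, the level is B3LYP-D3(BJ)/def2-SVP in the gas phase and the energies are given in electronic energy, unless something else is named; a barrier is counted from the minimum at the reactant end of the path. For the bonds, by bond order is meant the Wiberg bond order in the IAO basis. The path has a single stage.

The bond to look at is C8-C3, the ring bond between the dicyano carbon and the methylene carbon. At 2% of the stretch of the path in which the bonds change the electronic energy at B3LYP-D3(BJ)/def2-SVP in the gas phase is 8.5 kcal/mol above the minimum at the reactant end of the path, with C8-C3 at 1.59 Å (bond order 0.86).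

How far along the stretch does C8-C3 reach half of its change? C8-C3 reaches half of its change at 58% of the stretch of the path in which the bonds change.

Where does the transition state lie? The transition state comes at 64% of that stretch, and judged by how far the bond changes have come, the transition state is central.

How high is the barrier? The step has a barrier in electronic energy above the minimum at the reactant end of the path at B3LYP-D3(BJ)/def2-SVP in the gas phase that comes to 24.6 kcal/mol, and beside it stands a barrier in electronic energy above the minimum at the reactant end of the path at ωB97M-V/def2-TZVP//B3LYP-D3(BJ)/def2-SVP in the gas phase that comes to 32.9 kcal/mol.

The atoms to look at again are C8 and C3. At 99% of the stretch of the path in which the bonds change the electronic energy at B3LYP-D3(BJ)/def2-SVP in the gas phase is 20.2 kcal/mol above the minimum at the reactant end of the path, with C8-C3 at 2.20 Å (bond order 0.27). At 99% of that stretch the path is not yet at its end: the energy there lies 20.8 kcal/mol above the minimum at the product end of the path. The step has a reaction energy of -0.6 kcal/mol in electronic energy between the minima at the two ends of the path at B3LYP-D3(BJ)/def2-SVP in the gas phase. With the geometries unchanged, a better level, ωB97M-V/def2-TZVP, gives this step a reaction energy of +7.6 kcal/mol. In electronic energy the step is therefore uphill, not downhill.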